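`CC(=O)OC[C:1](COC/[CH:5]=[CH:8]/[CH:6]=[CH2:4])=[CH2:2]`

Two bonds have to be made, C4-C2 and C5-C1, and none has to be broken outright: `CC(=O)OC[C:1](COC/[CH:5]=[CH:8]/[CH:6]=[CH2:4])=[CH2:2]>>CC(=O)OC[C@:1]12COC[C@@H:5]1[CH:8]=[CH:6][CH2:4][CH2:2]2`. As drawn, from left to right, this step is an intramolecular Diels-Alder reaction. The reactant is an open chain. Its diene is the four-carbon run C5, C8, C6 and C4, drawn with double bonds at C8-C5 and C4-C6 and a single bond at C6-C8. C4 is a terminal methylene. C5 carries one hydrogen and a methylene that leads to the ether oxygen. A second methylene runs from that oxygen to C1, the inner carbon of the C2-C1 double bond, and C2 is a terminal methylene. C1 also carries a methylene bearing an acetate ester through its oxygen. The product has two rings fused at C1-C5. C4-C6, C8-C5 and C2-C1 each drop to a single bond, and C6-C8 rises to a double bond. The six-membered ring is all carbon: C1, C5, C8, C6, C4 and C2. The five-membered ring holds C1, C5, the two methylenes and the ether oxygen. In the product, C1 is bonded to four carbons, C5 keeps one hydrogen, and both are stereocentres as drawn. A reaction energy is the difference between the reactant and the product, each at its lowest located minimum; one set of geometries, optimised at B3LYP-D3(BJ)/def2-SVP, serves both levels; the comparison is of electronic energies in the gas phase. This step's reaction energy reads -31.1 kcal/mol at B3LYP-D3(BJ)/def2-SVP and -25.6 kcal/mol at B3LYP-D3(BJ)/def2-TZVP; that is a shift of +5.5 kcal/mol. Among the 360 steps counted for this class, the shift has a median of +6.1 kcal/mol, eight of ten from +5.0 kcal/mol to +7.9 kcal/mol; among those counted, this step lies inside that span. On a further step of the class, the reaction energy at B3LYP-D3(BJ)/def2-TZVP is estimated as the one at B3LYP-D3(BJ)/def2-SVP plus 6.1 kcal/mol, with a margin of 1.8 kcal/mol, as far as that span reaches from the median; the margin is on the shift between the two levels alone, not on how accurate either level is. This step by the rule: -31.1 kcal/mol plus 6.1 kcal/mol comes to -25.0 kcal/mol; the calculation at B3LYP-D3(BJ)/def2-TZVP has -25.6 kcal/mol; the difference, 0.6 kcal/mol, is inside the margin. B3LYP-D3(BJ)/def2-TZVP puts this step's reaction energy too high: on the same geometries ωB97M-V/def2-TZVP gives -35.3 kcal/mol.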